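Do the two new ring bonds of this step grow at one pace, or does one run ahead of the other? The reaction as drawn is `[CH:3]#[N+:2][CH2-:8].COC[N:6]=[C:5](C)C>>COC[N:6]1[CH2:8][N:2]=[CH:3][C:5]1(C)C`. As drawn, from left to right, this step is a 1,3-dipolar cycloaddition of a nitrile ylide to an imine. Here partner A is `[CH:3]#[N+:2][CH2-:8]`, which bears N2, C3 and C8, and partner B is `COC[N:6]=[C:5](C)C`, which bears C5 and N6.

As a bench chemist, I start with what sits on the reacting atoms. In partner A, C3 carries one hydrogen and a triple bond to N2, which has the formal positive charge, and C8 is a methylene end with the formal negative charge. In partner B, C5 bears two methyl groups and a double bond to N6, and N6 bears the methoxymethyl group. Two bonds form, C3-C5 and C8-N6. C5-N6 drops to a single bond, and N2-C3 drops from a triple to a double bond. The product is a five-membered ring.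

So how long are the new bonds at the saddle point, and how much bonding do they already have there? The optimised saddle point has lengths of 2.30 Å for C3-C5 and 2.28 Å for C8-N6 at the transition state. The finished ring has C3-C5 measuring 1.52 Å at the product end of the path and C8-N6 measuring 1.46 Å. By bond order is meant the Wiberg bond order in the IAO basis, at B3LYP-D3(BJ)/def2-SVP. The saddle point carries a C3-C5 bond order of 0.28 at the transition state and a C8-N6 bond order of 0.26. On the bonds already present, it carries a C5-N6 bond order of 1.59 and an N2-C8 bond order of 1.50. What does that come to as progress? C3-C5 has covered 29% of the way to its product bond order, and C8-N6 has covered 26% of the way to its product bond order. To the opening question, the answer is plain: C3-C5 and C8-N6 are about equally far along at the transition state.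

Where does this saddle point lie between the two ends of the path? The transition state is early, and along the path the bonds change in one stage.

Now for the price of the step. The level is ωB97X-D/def2-TZVP//B3LYP-D3(BJ)/def2-SVP in the gas phase and the energies are given in free energy (low modes after Grimme, 1 M), unless something else is named; a barrier is counted from the separated molecules. The calculation gives a 21.9 kcal/mol barrier in free energy (low modes after Grimme, 1 M) above the separated molecules at ωB97X-D/def2-TZVP//B3LYP-D3(BJ)/def2-SVP in the gas phase.

What does it cost to bend each partner into shape? The electronic distortion energy of partner B at B3LYP-D3(BJ)/def2-SVP in the gas phase, 6.3 kcal/mol, is smaller than that of partner A, 14.4 kcal/mol. And what does the contact between them pay back? The 14.4 kcal/mol of electronic energy to distort partner A, the 6.3 kcal/mol of electronic energy to distort partner B and the electronic interaction energy of -17.3 kcal/mol between them add up to the barrier of 3.4 kcal/mol in electronic energy above the separated molecules at B3LYP-D3(BJ)/def2-SVP in the gas phase.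

Which pairing of filled and empty orbitals sits closer? The gap from the HOMO of partner A to the LUMO of partner B at B3LYP-D3(BJ)/def2-SVP, 5.7 eV, is smaller than the gap from the HOMO of partner B to the LUMO of partner A at B3LYP-D3(BJ)/def2-SVP, 6.2 eV.

Where does the step end? For the whole step there is a reaction energy in free energy (low modes after Grimme, 1 M) between the separate, relaxed molecules of the two sides at ωB97X-D/def2-TZVP//B3LYP-D3(BJ)/def2-SVP in the gas phase that comes to -46.4 kcal/mol.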